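Let us start at the board, where the whole step stands as drawn: `[CH2:8]=[N+:1]=[N-:7].CN(c1ccccc1)[C:4]#[N:3]>>CN(c1ccccc1)[C:4]1=[N:3][N:7]=[N:1][CH2:8]1`. In the left partner, C8 is a methylene end: it carries two hydrogens and is double-bonded to N1. N1 holds the formal plus charge, and N7, the terminal nitrogen, holds the formal minus charge. In the right partner, C4 and N3 share a triple bond, and N3 is the terminal atom of that chain. C4 carries one substituent, an amine nitrogen, and on that nitrogen sit a methyl group and a phenyl group. As drawn, from left to right, this step is a 1,3-dipolar cycloaddition of a diazo compound to a nitrile.

Comparing the two sides, two bonds form, C8-C4 and N7-N3. Three atoms of the left partner and two of the right close into a ring of five: C4, N3, N7, N1 and C8, with three nitrogens in a row. C8-N1 drops to a single bond, and C4-N3 is drawn triple on the left and double on the right. The methyl and phenyl groups stay on their nitrogen, which now stands on the ring at C4. The product as drawn is neutral at every atom.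

To follow the path, we need two conventions on the board. The level is B3LYP-D3(BJ)/def2-SVP in the gas phase and the energies are given in electronic energy, unless something else is named; a barrier is counted from the complex of the two partners. For the changing bonds, by bond order is meant the Wiberg bond order in the IAO basis.

We watch the pair C8-C4 and N7-N3, and we mark a point on the path. At 26% of the stretch of the path in which the bonds change the electronic energy at B3LYP-D3(BJ)/def2-SVP in the gas phase is 24.7 kcal/mol above the complex of the two partners, with C8-C4 at 2.20 Å (bond order 0.27), N7-N3 at 2.43 Å (0.15).

Where does the transition state lie? The transition state comes at 36% of the stretch of the path in which the bonds change.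

How far have the bond changes come at that point? Judged by how far the bond changes have come at the transition state, 32% on average (under 40% early, over 60% late), the transition state is early; the per cent of the stretch says where it lies on the way, which is another measure.

And how high is it? The calculation gives a 26.1 kcal/mol barrier in electronic energy above the complex of the two partners at B3LYP-D3(BJ)/def2-SVP in the gas phase. Beside it stands a 27.8 kcal/mol barrier in electronic energy above the complex of the two partners at ωB97M-V/def2-TZVP//B3LYP-D3(BJ)/def2-SVP in the gas phase.

Along the path the bonds change in one stage.

Where do C8-C4 and N7-N3 stand further along the path? At 76% of the stretch of the path in which the bonds change the electronic energy at B3LYP-D3(BJ)/def2-SVP in the gas phase is 6.2 kcal/mol above the complex of the two partners, with C8-C4 at 1.56 Å (bond order 0.92), N7-N3 at 1.88 Å (0.73). At 76% of that stretch the path is not yet at its end: the energy there lies 20.7 kcal/mol above the minimum at the product end of the path. The step as a whole comes out with a -14.5 kcal/mol reaction energy in electronic energy between the minima at the two ends of the path at B3LYP-D3(BJ)/def2-SVP in the gas phase.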